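Which groups sit on the reacting atoms? In `C[CH:6]=[N+:9]=[N-:1].CC(C)(C)O/[CH:7]=[CH:3]/C>>CC(C)(C)O[C@@H:7]1[C@@H:6](C)[N:9]=[N:1][C@H:3]1C`, C6 carries a methyl group, C7 carries a tert-butoxy group through its oxygen, and C3 carries a methyl group. Two bonds form, C6-C7 and N1-C3. C6-N9 drops to a single bond, and C7-C3 drops to a single bond. C7, C6, N9, N1 and C3 make up a five-membered ring in the product.

As drawn, from left to right, this step is a 1,3-dipolar cycloaddition of a diazo compound to an alkene.

What height should one expect from the drawing alone? The forecaster reasoned that the diazo unit was a nucleophilic dipole with its electron-rich end at C6. It reasoned that the enol ether was also a donor and that the transition state would gain little from charge transfer. The forecaster judged that joining C6 to the oxygen-bearing C7 was the disfavoured orientation. It expected a barrier clearly above that of the parent unsubstituted addition because substituents stood on C6, C7 and C3. The forecaster reasoned that exchanging two pi bonds for two sigma bonds would pay strongly. It expected the lost conjugation of oxygen with the alkene, the cost of the ring and the contacts between adjacent substituents to give back some of that. The forecaster concluded that the reaction would be solidly downhill in electronic energy.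

A sceptic first asks what any energy here refers to. Energies are given in electronic energy at ωB97M-V/def2-TZVP//B3LYP-D3(BJ)/def2-SVP in the gas phase and a barrier is counted from the separated molecules, unless something else is named. On that footing the calculation gives a barrier of 17.2 kcal/mol above the separated molecules, in electronic energy at ωB97M-V/def2-TZVP//B3LYP-D3(BJ)/def2-SVP in the gas phase. The blind forecast of 26.0 kcal/mol for the barrier in electronic energy above the separated molecules at ωB97M-V/def2-TZVP//B3LYP-D3(BJ)/def2-SVP in the gas phase proved 8.8 kcal/mol too high.

But is bare electronic energy the quantity to quote? Zero-point energy brings a barrier of 18.5 kcal/mol above the separated molecules, in electronic energy with zero-point energy at ωB97M-V/def2-TZVP//B3LYP-D3(BJ)/def2-SVP in the gas phase. Enthalpy comes next, with a barrier of 17.7 kcal/mol above the separated molecules, in enthalpy at ωB97M-V/def2-TZVP//B3LYP-D3(BJ)/def2-SVP in the gas phase. The harmonic treatment of free energy yields a barrier of 31.4 kcal/mol above the separated molecules, in free energy (harmonic, 1 atm) at ωB97M-V/def2-TZVP//B3LYP-D3(BJ)/def2-SVP in the gas phase. What do the low modes do to that figure? Their treatment brings a barrier of 31.9 kcal/mol above the separated molecules, in free energy (low modes after Grimme, 1 atm) at ωB97M-V/def2-TZVP//B3LYP-D3(BJ)/def2-SVP in the gas phase.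

One choice remains open. The standard state of a free energy for dissolved molecules is a fixed reference concentration, taken as unit molarity in place of a fixed gas pressure. The harmonic treatment then stands at a barrier of 29.5 kcal/mol above the separated molecules, in free energy (harmonic, 1 M) at ωB97M-V/def2-TZVP//B3LYP-D3(BJ)/def2-SVP in the gas phase. The low modes after Grimme give a barrier of 30.0 kcal/mol above the separated molecules, in free energy (low modes after Grimme, 1 M) at ωB97M-V/def2-TZVP//B3LYP-D3(BJ)/def2-SVP in the gas phase.

Where does the step lead? The path has a reaction energy of -26.2 kcal/mol between the minima at the two ends of the path, in electronic energy at B3LYP-D3(BJ)/def2-SVP in the gas phase. The step shows a reaction energy of -35.6 kcal/mol between the minima at the two ends of the path, in electronic energy at ωB97M-V/def2-TZVP//B3LYP-D3(BJ)/def2-SVP in the gas phase. The reaction has a reaction energy of -40.1 kcal/mol between the separate, relaxed molecules of the two sides, in electronic energy at ωB97M-V/def2-TZVP//B3LYP-D3(BJ)/def2-SVP in the gas phase. The blind forecast of -33.0 kcal/mol for the reaction energy in electronic energy between the separate, relaxed molecules of the two sides at ωB97M-V/def2-TZVP//B3LYP-D3(BJ)/def2-SVP in the gas phase proved 7.1 kcal/mol too high.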